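`C[C:6]1=[C:11](C=O)[C@H:8]2[C:9](C(F)(F)F)=[CH:5][C@@H:2]1[C:4](=O)[O:3]2`

Look first at what the drawing itself will vouch for. C8 carries O3 and is bonded to C9, with the trifluoromethyl group, and to C11, with the aldehyde group. C2 carries C4, the carbonyl carbon of the bridge, and is bonded to C5, which bears a hydrogen, and to C6, with the methyl group. The step as drawn is `C[C:6]1=[C:11](C=O)[C@H:8]2[C:9](C(F)(F)F)=[CH:5][C@@H:2]1[C:4](=O)[O:3]2>>O=[C:4]=[O:3].C[c:6]1[cH:2][cH:5][c:9](C(F)(F)F)[cH:8][c:11]1C=O`. As drawn, from left to right, this step is a retro-Diels-Alder loss of carbon dioxide from the bicyclic adduct of a 2-pyrone and an alkyne. C2-C4 and C8-O3 are the two bonds that break: C4 and O3 leave with the carbonyl oxygen as carbon dioxide, and the six ring carbons that stay end up as a benzene ring.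

From these structures one would expect a large release of energy, since a stable small molecule should leave and a benzene ring should form. The forecaster reasoned that both bridge bonds would have to stretch at the transition state, and that it should therefore be central. The forecaster thought C8-O3 the weaker of the two bonds, and it expected that bond to change before C2-C4. To the forecaster, C2-C4 would get help only once the oxygen end had begun to depart. It pictured one concerted path through a single transition state, with no intermediate and no shoulder. The forecaster argued that the electron-withdrawing groups would lower the diene energy a little, and that this should bear on the barrier.

All of that still wants checking. First the terms: barriers are counted from the minimum at the reactant end of the path; unless something else is named they are given in electronic energy, in the gas phase, at B3LYP-D3(BJ)/def2-SVP, and bond orders are Wiberg bond orders in the IAO basis.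

How do C2-C4 and C8-O3 stand on the way up? At 24% of the stretch of the path in which the bonds change the electronic energy at B3LYP-D3(BJ)/def2-SVP in the gas phase is 13.0 kcal/mol above the minimum at the reactant end of the path, with C2-C4 at 1.69 Å (bond order 0.73), C8-O3 at 1.79 Å (0.62).

Where does the transition state lie? The transition state lies at 36% of the stretch of the path in which the bonds change. The blind forecast that the transition state would be central holds: judged by how far the bond changes have come at the transition state, 41% on average (under 40% early, over 60% late), the transition state is central; the per cent of the stretch says where it lies on the way, which is another measure.

Which of the two bonds has come further there? C8-O3 is further along than C2-C4 at the transition state.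

And do the two bonds change one after the other? The blind forecast that C8-O3 would change before C2-C4 along the path has the numbers leaning in its favour: they put C8-O3 ahead, though not by enough on every measure for a firm call.

How high is the climb? The calculation gives a barrier in electronic energy above the minimum at the reactant end of the path at ωB97M-V/def2-TZVP//B3LYP-D3(BJ)/def2-SVP in the gas phase that comes to 19.5 kcal/mol. Beside it stands a barrier in electronic energy above the minimum at the reactant end of the path at B3LYP-D3(BJ)/def2-SVP in the gas phase that comes to 15.2 kcal/mol. The blind forecast of 26.0 kcal/mol for the barrier in electronic energy above the minimum at the reactant end of the path at B3LYP-D3(BJ)/def2-SVP in the gas phase lies 10.8 kcal/mol over the calculated value.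

How many stages does the path run in? The blind forecast that the path would run in one stage holds: the path runs in one stage.

And where do C2-C4 and C8-O3 stand beyond the transition state? At 76% of the stretch of the path in which the bonds change the electronic energy at B3LYP-D3(BJ)/def2-SVP in the gas phase is 5.5 kcal/mol below the minimum at the reactant end of the path, with C2-C4 at 2.17 Å (bond order 0.18), C8-O3 at 2.20 Å (0.08). At 76% of that stretch the path is not yet at its end: the energy there lies 44.5 kcal/mol above the minimum at the product end of the path. The calculation finds a reaction energy in electronic energy between the minima at the two ends of the path at B3LYP-D3(BJ)/def2-SVP in the gas phase that comes to -50.0 kcal/mol.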